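The problem as it is set. Take `C=[C:6]=[N:3][C:2]1(C)N=[C:7]1C>>C=[C:6]1[N:3]=[C:2](C)N=[C:7]1C`. How high is the barrier, and is the transition state early, central or late? On the convention: barriers are counted from the reactant as the data set optimised it on its own; unless something else is named they are given in electronic energy, in the gas phase, at B3LYP-D3/TZVP. Bond orders and charges are ours, at B3LYP-D3(BJ)/def2-SVP on the geometries of the RGD1 data set; the energies are that set's own, at B3LYP-D3/TZVP; the set assigned the saddle point to this reaction with a trained classifier, and it reports no path followed from it at a DFT level. The data set lists this step in the opposite direction: the side told here as the reactant is the one that it lists as the product, and the barrier told here is counted from the data set's own energies of the saddle point and of that side.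

I read the structures. The reactant `C=[C:6]=[N:3][C:2]1(C)N=[C:7]1C` holds a ring of three atoms: C2, a nitrogen and C7. C2 bears a methyl group and N3. N3 is doubly bonded to C6, and C6 is doubly bonded to a terminal methylene carbon. C7 bears the other methyl group and is doubly bonded to the ring nitrogen. The product `C=[C:6]1[N:3]=[C:2](C)N=[C:7]1C` holds a ring of five atoms: C6, N3, C2, the old ring nitrogen and C7. The methylene group stands outside that ring, on C6.

Which bonds? I commit. C2-C7 breaks. C7-C6 forms. C6-N3 drops to a single bond. C2-N3 rises to a double bond. The reacting atoms C2, N3, C6 and C7 form a ring of four atoms at the transition state. In the reactant C7 is bonded to C2; in the product it is bonded to C6. The small ring has become a ring of five.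

Now what one would expect from the drawings alone. The forecaster reasoned that the small ring should give up its carbon-carbon bond readily. It reasoned that C2 would take on cationic character shared with the neighbouring nitrogens, while C7 would become a nucleophilic carbon. That carbon was thought to be well placed to add to C6. The forecaster expected the breaking to precede the making, so that C2-C7 would be well stretched and C7-C6 would still be long at the transition state. The forecaster expected a product that would be much more stable, and it reasoned that the barrier should be moderate.

I take the geometry at the saddle point. The calculation gives 1.96 Å for C2-C7 and 2.61 Å for C7-C6 at the transition state. On the breaking bond: the forecast of 2.10 Å for C2-C7 is 0.14 Å longer than the calculated value and counts as a hit. On the forming bond: the forecast of 2.30 Å for C7-C6 is 0.31 Å shorter than the calculated value.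

How far has each bond changed? I need a definition: by bond order is meant the Wiberg bond order in the IAO basis, by charge the IAO charge, at B3LYP-D3(BJ)/def2-SVP on the data set's geometries. The calculation gives a bond order of 0.43 for C2-C7 at the transition state and a bond order of 0.16 for C7-C6. In shares of change: C2-C7 stands at 56% of its change in bond order, and C7-C6 stands at 15% of its change in bond order. Comparing the two: at the transition state, C7-C6 is less advanced than C2-C7. The two flanking bonds come next, with a bond order of 1.79 for C6-N3 at the transition state and a bond order of 1.26 for C2-N3. The charges I asked about are 0.29 e on C2 and -0.01 e on C7.

What kind of transition state is it? On average, the two forming and breaking bonds have made 36% of their change in bond order on average. The verdict of the calculation on position: the saddle point is early.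

Now the energies. I want the balance of the two sides. The calculation gives a reaction energy in electronic energy at B3LYP-D3/TZVP in the gas phase (between the molecules of the two sides, each as the data set optimised it on its own) that comes to -51.3 kcal/mol. Then the climb itself. The calculation gives a barrier in electronic energy at B3LYP-D3/TZVP in the gas phase (above the reactant as the data set optimised it on its own) that comes to 45.0 kcal/mol. On the barrier: the blind forecast of 24.0 kcal/mol for the barrier in electronic energy at B3LYP-D3/TZVP in the gas phase (above the reactant as the data set optimised it on its own) lies 21.0 kcal/mol under the calculated value. For the way back the calculation gives a reverse barrier in electronic energy at B3LYP-D3/TZVP in the gas phase (above the product as the data set optimised it on its own) that comes to 96.3 kcal/mol.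

In short: a barrier of 45.0 kcal/mol in electronic energy at B3LYP-D3/TZVP in the gas phase (above the reactant as the data set optimised it on its own); an early transition state.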